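Student: when somebody quotes the barrier of this rearrangement, which number do they mean?

Tutor: Let us look at the molecule before any number. The reactant `C[N:5]([CH2:8][CH:4]=[CH2:9])[C:2](C1OCCO1)=[CH2:3]` has a nitrogen, N5, that carries three carbon groups: a methyl group, an allyl chain running C8, C4, C9, and the vinyl carbon C2. C2 is doubly bonded to the methylene end C3 and also bears a dioxolane ring, a ring of five atoms with two oxygens. In the product `C/[N:5]=[C:2](\C1OCCO1)[CH2:3][CH2:9][CH:4]=[CH2:8]` the chain is joined differently. C3-C9 forms and N5-C8 breaks. C2-N5 rises to a double bond, and so does C8-C4. C3-C2 drops to a single bond, and C4-C9 drops to a single bond as well. At the saddle point the reacting atoms form a ring of six atoms in a chair shape.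

What would one say from the structures alone? The forecaster reasoned that the nitrogen version of such a shift should be harder than the oxygen version, because the lone pair was thought to be delocalised into the enamine and the breaking bond to nitrogen was thought to be fairly strong. It reasoned that the methyl group on nitrogen would help only slightly. The forecaster judged that the acetal ring would neither speed nor slow the step, and it expected no help from the unsubstituted alkene. For the reaction energy, the forecaster argued that a carbon-carbon single bond would replace a weaker bond to nitrogen, and that the imine would outweigh the lost enamine conjugation.

Now a convention is needed: unless something else is named, an energy here is an electronic energy at ωB97M-V/def2-TZVP on geometries from B3LYP-D3(BJ)/def2-SVP in the gas phase, and a barrier is counted from the reactant at its lowest located minimum. For this saddle point the calculation gives a barrier in electronic energy above the reactant at its lowest located minimum at ωB97M-V/def2-TZVP//B3LYP-D3(BJ)/def2-SVP in the gas phase that comes to 38.6 kcal/mol. On the height of the climb, the blind forecast of 27.0 kcal/mol for the barrier in electronic energy above the reactant at its lowest located minimum at ωB97M-V/def2-TZVP//B3LYP-D3(BJ)/def2-SVP in the gas phase came out 11.6 kcal/mol too low. The blind forecast of -18.0 kcal/mol for the reaction energy in electronic energy between the separate, relaxed molecules of the two sides at ωB97M-V/def2-TZVP//B3LYP-D3(BJ)/def2-SVP in the gas phase came out 11.5 kcal/mol too low.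

That was the bare electronic energy. Zero-point energy is the vibrational energy that a molecule keeps even in its lowest vibrational state. With it included, going from electronic energy to electronic energy with zero-point energy at B3LYP-D3(BJ)/def2-SVP in the gas phase lowers the barrier, counted from the reactant at its lowest located minimum, by 1.4 kcal/mol. One kind further on, going from electronic energy to enthalpy at B3LYP-D3(BJ)/def2-SVP in the gas phase lowers the barrier, counted from the reactant at its lowest located minimum, by 1.9 kcal/mol. Next in the series stands a barrier in free energy (harmonic, 1 atm) above the reactant at its lowest located minimum at ωB97M-V/def2-TZVP//B3LYP-D3(BJ)/def2-SVP in the gas phase that comes to 38.4 kcal/mol. Treating the low modes differently, one obtains a barrier in free energy (low modes after Grimme, 1 atm) above the reactant at its lowest located minimum at ωB97M-V/def2-TZVP//B3LYP-D3(BJ)/def2-SVP in the gas phase that comes to 37.9 kcal/mol. With the other standard state the optimised structures yield a barrier in free energy (low modes after Grimme, 1 M) above the reactant at its lowest located minimum at ωB97M-V/def2-TZVP//B3LYP-D3(BJ)/def2-SVP in the gas phase that comes to 37.9 kcal/mol.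

The remaining question is where the count begins. Started from another point, the same saddle point has a barrier in electronic energy above the minimum at the reactant end of the path at ωB97M-V/def2-TZVP//B3LYP-D3(BJ)/def2-SVP in the gas phase that comes to 33.3 kcal/mol.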